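The ring in which the bonds change holds five reacting atoms at the saddle point of this step: `CC[N:6]=[N+:8]=[N-:1].C[C:7](C)=[CH:2][N+](=O)[O-]>>CC[N:6]1[N:8]=[N:1][C:7](C)(C)[C@@H:2]1[N+](=O)[O-]`. As drawn, from left to right, this step is a 1,3-dipolar cycloaddition of an azide to an alkene. In `CC[N:6]=[N+:8]=[N-:1]` the chain of three nitrogens runs from N6, which carries the ethyl group, through the central N8 to the terminal N1. In `C[C:7](C)=[CH:2][N+](=O)[O-]` the double bond joins C7, which carries two methyl groups, to C2, which carries the nitro group and a hydrogen. Two bonds form, N6-C2 and N1-C7, and these tie the two ends of the nitrogen chain to the two alkene carbons. N6-N8 drops to a single bond, and C2-C7 drops to a single bond.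

The saddle point and the minima on both sides were optimised at B3LYP-D3(BJ)/def2-SVP, and every other level here is a single point on those geometries. The level is B3LYP-D3(BJ)/def2-SVP in the gas phase and the energies are given in electronic energy, unless something else is named; a barrier is counted from the separated molecules. How high is the barrier at each level? By how much does each of the other levels shift it from the value at the geometry's own level? And what energy separates the two sides of the step at each level?

The shifts come before the barriers, beginning with a change of basis set alone. Set against B3LYP-D3(BJ)/def2-SVP, B3LYP-D3(BJ)/6-31G(d)//B3LYP-D3(BJ)/def2-SVP moves the barrier, counted from the separated molecules, by 0.3 kcal/mol, which counts as about the same, both in electronic energy in the gas phase. Next comes a change of functional on the same basis set. Set against B3LYP-D3(BJ)/def2-SVP, PBE0-D3(BJ)/def2-SVP//B3LYP-D3(BJ)/def2-SVP moves the barrier, counted from the separated molecules, by 0.6 kcal/mol, which counts as about the same, both in electronic energy in the gas phase. The three levels that remain share one basis set and differ from the geometry's own in functional and in basis set alike. Set against B3LYP-D3(BJ)/def2-SVP, M06-2X/def2-TZVP//B3LYP-D3(BJ)/def2-SVP raises the barrier, counted from the separated molecules, by 9.0 kcal/mol, both in electronic energy in the gas phase. For the second of these three, set against B3LYP-D3(BJ)/def2-SVP, ωB97X-D/def2-TZVP//B3LYP-D3(BJ)/def2-SVP raises the barrier, counted from the separated molecules, by 9.8 kcal/mol, both in electronic energy in the gas phase. For the third, set against B3LYP-D3(BJ)/def2-SVP, ωB97M-V/def2-TZVP//B3LYP-D3(BJ)/def2-SVP raises the barrier, counted from the separated molecules, by 6.7 kcal/mol, both in electronic energy in the gas phase.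

Now the barriers themselves, in the same sequence, with the geometry's own level at the head. The reference value for forming the ring is a 13.0 kcal/mol barrier at B3LYP-D3(BJ)/def2-SVP in the gas phase, in electronic energy, above the separated molecules. The change of basis set gives a 12.7 kcal/mol barrier at B3LYP-D3(BJ)/6-31G(d)//B3LYP-D3(BJ)/def2-SVP in the gas phase, in electronic energy, above the separated molecules. The change of functional gives a 12.4 kcal/mol barrier at PBE0-D3(BJ)/def2-SVP//B3LYP-D3(BJ)/def2-SVP in the gas phase, in electronic energy, above the separated molecules. The three remaining levels begin with a 22.0 kcal/mol barrier at M06-2X/def2-TZVP//B3LYP-D3(BJ)/def2-SVP in the gas phase, in electronic energy, above the separated molecules. Next stands a 22.8 kcal/mol barrier at ωB97X-D/def2-TZVP//B3LYP-D3(BJ)/def2-SVP in the gas phase, in electronic energy, above the separated molecules. The series closes with a 19.7 kcal/mol barrier at ωB97M-V/def2-TZVP//B3LYP-D3(BJ)/def2-SVP in the gas phase, in electronic energy, above the separated molecules.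

The last question concerns the product `CCN1N=NC(C)(C)[C@@H]1[N+](=O)[O-]`, and the sequence of levels stays the same. The calculation finds a reaction energy of -30.4 kcal/mol at B3LYP-D3(BJ)/def2-SVP in the gas phase, in electronic energy, between the separate, relaxed molecules of the two sides. The change of basis set gives a reaction energy of -30.5 kcal/mol at B3LYP-D3(BJ)/6-31G(d)//B3LYP-D3(BJ)/def2-SVP in the gas phase, in electronic energy, between the separate, relaxed molecules of the two sides. The change of functional gives a reaction energy of -38.0 kcal/mol at PBE0-D3(BJ)/def2-SVP//B3LYP-D3(BJ)/def2-SVP in the gas phase, in electronic energy, between the separate, relaxed molecules of the two sides. The three remaining levels begin with a reaction energy of -30.8 kcal/mol at M06-2X/def2-TZVP//B3LYP-D3(BJ)/def2-SVP in the gas phase, in electronic energy, between the separate, relaxed molecules of the two sides. Next stands a reaction energy of -30.6 kcal/mol at ωB97X-D/def2-TZVP//B3LYP-D3(BJ)/def2-SVP in the gas phase, in electronic energy, between the separate, relaxed molecules of the two sides. The series closes with a reaction energy of -34.7 kcal/mol at ωB97M-V/def2-TZVP//B3LYP-D3(BJ)/def2-SVP in the gas phase, in electronic energy, between the separate, relaxed molecules of the two sides.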